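`C/[CH:6]=[CH:2]/[CH:7]=[CH:4]/Cl.CC(=O)OC[CH:9]=[O:5]`

The question: when the group on C9 of the aldehyde is varied across four members of one ring-forming reaction, which computed quantity changes along with the barrier?

Every member starts from the same diene, `C/[CH:6]=[CH:2]/[CH:7]=[CH:4]/Cl`, which carries a methyl group on C6 at one end of its chain and a chlorine on C4 at the other. C2 and C7 stand between these two end carbons. The second molecule is an aldehyde, whose carbonyl carbon C9 is double-bonded to O5 and bears the group that varies. For the acetoxymethyl member the reaction as drawn is `C/[CH:6]=[CH:2]/[CH:7]=[CH:4]/Cl.CC(=O)OC[CH:9]=[O:5]>>CC(=O)OC[C@H:9]1[C@@H:6](C)[CH:2]=[CH:7][C@@H:4](Cl)[O:5]1`. Two bonds form: C6-C9 forms at the methyl end of the diene and C4-O5 forms at the chlorine end. C9-O5 drops to a single bond. C6-C2 drops to a single bond, C7-C4 drops to a single bond, and C2-C7 rises to a double bond. At the transition state the reacting atoms form a ring of six atoms, namely C6, C2, C7, C4, O5 and C9. In the product of this member, `CC(=O)OC[C@@H:9]1[O:5][C@H:4](Cl)[CH:7]=[CH:2][C@@H:6]1C`, O5 links C4, which keeps the chlorine, to C9, which keeps the varied group, and C6 keeps its methyl group beside C9.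

What differs from member to member sits on the atom attached to C9. In `CC(=O)OC[CH:9]=[O:5]`, the acetoxymethyl member, that atom is a methylene carbon carrying the oxygen of an ester group. In `[O:5]=[CH:9]C(F)F`, the difluoromethyl member, it is a carbon carrying two fluorines. In `[O:5]=[CH:9]C1OCCO1`, the 1,3-dioxolan-2-yl member, it is a ring carbon carrying both oxygens of a five-membered ring. In `[O:5]=[CH:9]c1ncco1`, the oxazol-2-yl member, it is the ring carbon set between the oxygen and the nitrogen of a five-membered ring, and it is double-bonded to that nitrogen. The drawings sort these groups in more than one way. The acetoxymethyl and difluoromethyl groups hang on C9 as open chains, while the 1,3-dioxolan-2-yl and oxazol-2-yl groups are five-membered rings. The attached carbon is saturated in three members and part of a double bond in the oxazol-2-yl member. That carbon bears two like heteroatoms in the difluoromethyl and 1,3-dioxolan-2-yl members, two unlike ones in the oxazol-2-yl member and one in the acetoxymethyl member.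

The forecaster reasoned that the barrier would depend mainly on how electron-poor each aldehyde carbonyl was. The forecaster expected that the difluoromethyl member would have the lowest barrier because its two fluorines should exert a strong inductive pull on C9. The oxazol-2-yl member was expected to come next because its ring should withdraw by induction and by conjugation. The forecaster judged that the 1,3-dioxolan-2-yl member would stand third because its two oxygens should withdraw moderately and its saturated ring should take up room near C9. The acetoxymethyl member should then have the highest barrier because its single oxygen on the carbon beside C9 should give the weakest activation of the four.

To put numbers on this, the level is ωB97M-V/def2-TZVP//B3LYP-D3(BJ)/def2-SVP in the gas phase, the energies are given in electronic energy and a barrier is counted from the separated molecules, unless something else is named. The blind forecast that the barriers would rise in the order the difluoromethyl member, the oxazol-2-yl member, the 1,3-dioxolan-2-yl member and the acetoxymethyl member does not hold: in rising order of the barrier in electronic energy above the separated molecules at ωB97M-V/def2-TZVP//B3LYP-D3(BJ)/def2-SVP in the gas phase: the 1,3-dioxolan-2-yl member, 18.7 kcal/mol, and the difluoromethyl member, 19.5 kcal/mol, about the same; the oxazol-2-yl member, 21.6 kcal/mol; the acetoxymethyl member, 23.1 kcal/mol. The four values span a range of 4.4 kcal/mol between the lowest and the highest value of the barrier in electronic energy above the separated molecules at ωB97M-V/def2-TZVP//B3LYP-D3(BJ)/def2-SVP in the gas phase in the series.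

The first candidate is the energy of the whole reaction. In the calculation, in rising order of the reaction energy in electronic energy between the separate, relaxed molecules of the two sides at ωB97M-V/def2-TZVP//B3LYP-D3(BJ)/def2-SVP in the gas phase: the difluoromethyl member, -32.3 kcal/mol; the 1,3-dioxolan-2-yl member, -30.1 kcal/mol; the oxazol-2-yl member, -29.0 kcal/mol, and the acetoxymethyl member, -28.3 kcal/mol, about the same. Does the reaction energy go along with the barrier here?

Among the four members, in every pair that differs in both, the lower barrier in electronic energy above the separated molecules at ωB97M-V/def2-TZVP//B3LYP-D3(BJ)/def2-SVP in the gas phase goes with the lower reaction energy between the separate, relaxed molecules of the two sides; in one further pair the barrier differs though the reaction energy does not.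

The next candidate is a distance at the transition state. Ahead of any statement on the bonds, the bond orders are of Wiberg's kind, in the IAO basis and the charges are IAO charges, at B3LYP-D3(BJ)/def2-SVP. Among the optimised structures, in rising order of the length of C4-O5 at the transition state: the oxazol-2-yl member, 1.97 Å; the acetoxymethyl member, 2.03 Å; the 1,3-dioxolan-2-yl member, 2.10 Å, and the difluoromethyl member, 2.11 Å, about the same. And how does the C4-O5 distance at the transition state stand beside the barrier?

Among the four members, in four of the five pairs that differ in both, the lower barrier in electronic energy above the separated molecules at ωB97M-V/def2-TZVP//B3LYP-D3(BJ)/def2-SVP in the gas phase goes with the longer C4-O5 distance at the transition state, in the other one with the shorter.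

The other new bond is C6-C9. The optimised structures have a C6-C9 distance of 1.96 Å at the transition state of the 1,3-dioxolan-2-yl member and a C6-C9 distance of 1.98 Å at the transition state of the difluoromethyl member. The remaining two members have a C6-C9 distance of 2.00 Å at the transition state of the acetoxymethyl member and a C6-C9 distance of 2.04 Å at the transition state of the oxazol-2-yl member. And the C6-C9 distance at the transition state?

Among the four members, in three of the four pairs that differ in both, the lower barrier in electronic energy above the separated molecules at ωB97M-V/def2-TZVP//B3LYP-D3(BJ)/def2-SVP in the gas phase goes with the shorter C6-C9 distance at the transition state, in the other one with the longer; in one further pair the barrier differs though that distance does not.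

Each member can also be read on its own, with its two new bonds set side by side. At the transition state of the difluoromethyl member, C6-C9 is further along than C4-O5, and the transition state of the difluoromethyl member is early. The same two questions apply to the member with the two ring oxygens: C6-C9 is further along than C4-O5 at the transition state of the 1,3-dioxolan-2-yl member, and the transition state of the 1,3-dioxolan-2-yl member is early. The ester-bearing member gives at the transition state of the acetoxymethyl member, C4-O5 is less advanced than C6-C9, and the transition state of the acetoxymethyl member is central. For the member with the nitrogen in its ring, the transition state of the oxazol-2-yl member is central.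

One quantity remains, the charge on the two atoms of the carbonyl. In rising order of the charge on O5 at the transition state: the 1,3-dioxolan-2-yl member, -0.48 e, and the acetoxymethyl member, -0.47 e, and the difluoromethyl member, -0.47 e, about the same; the oxazol-2-yl member, -0.44 e. At the carbonyl carbon the calculation finds C9 with a charge of 0.12 e at the transition state of the difluoromethyl member and C9 with a charge of 0.12 e at the transition state of the oxazol-2-yl member. The remaining two members have C9 with a charge of 0.13 e at the transition state of the 1,3-dioxolan-2-yl member and C9 with a charge of 0.15 e at the transition state of the acetoxymethyl member.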